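What can be said before any number is known? Start with the drawing. The dipole `[N-:1]=[N+:4]=[O:5]` offers its end atoms N1 and O5, with N4 between them. The alkene `[CH2:7]=[C:6](CO)C(=O)OC` has C6, which bears the methyl ester group and the hydroxymethyl group, and C7, a bare methylene end. In the product `COC(=O)[C@:6]1(CO)[CH2:7][N:1]=[N:4][O:5]1` two new bonds appear: O5-C6 forms and N1-C7 forms. C6-C7 drops to a single bond, and so does N4-O5. The result is a ring of five atoms as drawn.

How high should the climb be? The forecaster reasoned that the dipole is sluggish, and it thought that bending its strong cumulated bonds would cost a great deal. The forecaster judged the overlap with the alkene to be weak, while the ester group was expected to help somewhat. For the reaction energy, the forecaster reasoned that two pi bonds would be traded for two sigma bonds, and it thought that the gain would be limited by what the ring and the dipole give up.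

A barrier means nothing until its convention is fixed: energies are given in electronic energy at ωB97M-V/def2-TZVP//B3LYP-D3(BJ)/def2-SVP in the gas phase, unless something else is named, and a barrier is counted from the separated molecules. Under that convention the saddle point has a barrier in electronic energy above the separated molecules at ωB97M-V/def2-TZVP//B3LYP-D3(BJ)/def2-SVP in the gas phase that comes to 27.9 kcal/mol. On the height, the blind forecast of 30.0 kcal/mol for the barrier in electronic energy above the separated molecules at ωB97M-V/def2-TZVP//B3LYP-D3(BJ)/def2-SVP in the gas phase lies 2.1 kcal/mol over the calculated value. The product side comes with a -11.6 kcal/mol reaction energy in electronic energy between the separate, relaxed molecules of the two sides at ωB97M-V/def2-TZVP//B3LYP-D3(BJ)/def2-SVP in the gas phase. The blind forecast of -14.0 kcal/mol for the reaction energy in electronic energy between the separate, relaxed molecules of the two sides at ωB97M-V/def2-TZVP//B3LYP-D3(BJ)/def2-SVP in the gas phase lies 2.4 kcal/mol under the calculated value.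

Which kind of energy is meant? The next question is what the vibrations add. In the calculation, going from electronic energy to electronic energy with zero-point energy at B3LYP-D3(BJ)/def2-SVP in the gas phase moves the barrier, counted from the separated molecules, by 0.8 kcal/mol, which counts as about the same. Likewise, going from electronic energy to enthalpy at B3LYP-D3(BJ)/def2-SVP in the gas phase moves the barrier, counted from the separated molecules, by 0.2 kcal/mol, which counts as about the same. The free energy is another matter, with a barrier in free energy (harmonic, 1 atm) above the separated molecules at ωB97M-V/def2-TZVP//B3LYP-D3(BJ)/def2-SVP in the gas phase that comes to 39.7 kcal/mol. Treating the low modes after Grimme leaves a barrier in free energy (low modes after Grimme, 1 atm) above the separated molecules at ωB97M-V/def2-TZVP//B3LYP-D3(BJ)/def2-SVP in the gas phase that comes to 39.9 kcal/mol. The standard state of a free energy names the concentration or pressure at which each species is counted, and for dissolved species the custom is a concentration of one mole per litre. With that choice the computed result is a barrier in free energy (harmonic, 1 M) above the separated molecules at ωB97M-V/def2-TZVP//B3LYP-D3(BJ)/def2-SVP in the gas phase that comes to 37.8 kcal/mol.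

What does the choice of level do, geometries unchanged? Side by side, the barrier in electronic energy above the separated molecules in the gas phase, always with the saddle point and the minima on both sides as optimised at B3LYP-D3(BJ)/def2-SVP, comes to 22.4 kcal/mol at B3LYP-D3(BJ)/def2-SVP, 20.4 kcal/mol at B3LYP-D3(BJ)/6-31G(d), 30.9 kcal/mol at M06-2X/def2-TZVP, 27.5 kcal/mol at ωB97X-D/6-311+G(d,p) and 27.9 kcal/mol at ωB97M-V/def2-TZVP. Taken one at a time, set against B3LYP-D3(BJ)/def2-SVP, B3LYP-D3(BJ)/6-31G(d)//B3LYP-D3(BJ)/def2-SVP lowers the barrier, counted from the separated molecules, by 2.0 kcal/mol, both in electronic energy in the gas phase. Next, set against B3LYP-D3(BJ)/def2-SVP, ωB97X-D/6-311+G(d,p)//B3LYP-D3(BJ)/def2-SVP raises the barrier, counted from the separated molecules, by 5.1 kcal/mol, both in electronic energy in the gas phase. Finally, set against B3LYP-D3(BJ)/def2-SVP, M06-2X/def2-TZVP//B3LYP-D3(BJ)/def2-SVP raises the barrier, counted from the separated molecules, by 8.5 kcal/mol, both in electronic energy in the gas phase.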